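In the open-chain reactant `N#C/[CH:7]=[CH:1]/[CH:6]=[CH:9]\[CH:2]=[CH2:4]` a cyano group sits on C7, one end of a chain of six carbons, and the other end, C4, is an unsubstituted methylene carbon. The middle double bond C9-C6 is drawn cis, which places both ends of the chain on the same side of it. In the product `N#C[C@H:7]1[CH2:4][CH:2]=[CH:9][CH:6]=[CH:1]1` the bond C4-C7 closes a ring of six carbons. C4-C2, C9-C6 and C1-C7 each drop to a single bond, while C2-C9 and C6-C1 each rise to a double bond. C7 ends with four single bonds and still carries the cyano group.

The forecaster reasoned that the cyano group lengthens the conjugated chain of the reactant and thereby stabilises it. It reasoned that this support would be gone once C7 becomes tetrahedral, so the barrier should stand a little above that of the unsubstituted closure. For the reaction energy the forecaster argued that trading a pi bond for a sigma bond should pay, and that the lost conjugation of the chain and of the cyano group should take back part of the gain.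

A word on convention comes next: energies are given in electronic energy at ωB97M-V/def2-TZVP//B3LYP-D3(BJ)/def2-SVP in the gas phase, unless something else is named, and a barrier is counted from the reactant at its lowest located minimum. For the ring closure the calculation gives a barrier in electronic energy above the reactant at its lowest located minimum at ωB97M-V/def2-TZVP//B3LYP-D3(BJ)/def2-SVP in the gas phase that comes to 30.2 kcal/mol. On the height of the saddle point, the blind forecast of 32.0 kcal/mol for the barrier in electronic energy above the reactant at its lowest located minimum at ωB97M-V/def2-TZVP//B3LYP-D3(BJ)/def2-SVP in the gas phase lies 1.8 kcal/mol over the calculated value and counts as a hit. Across the two sides of the step there is a reaction energy in electronic energy between the separate, relaxed molecules of the two sides at ωB97M-V/def2-TZVP//B3LYP-D3(BJ)/def2-SVP in the gas phase that comes to -16.7 kcal/mol. The blind forecast of -11.0 kcal/mol for the reaction energy in electronic energy between the separate, relaxed molecules of the two sides at ωB97M-V/def2-TZVP//B3LYP-D3(BJ)/def2-SVP in the gas phase lies 5.7 kcal/mol over the calculated value.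

The same saddle point carries other numbers when the same geometries are evaluated at other levels: the barrier in electronic energy above the reactant at its lowest located minimum in the gas phase, always with the saddle point and the minima on both sides as optimised at B3LYP-D3(BJ)/def2-SVP, comes to 28.6 kcal/mol at B3LYP-D3(BJ)/def2-SVP, 29.3 kcal/mol at B3LYP-D3(BJ)/def2-TZVP, 30.7 kcal/mol at ωB97X-D/def2-TZVP and 30.2 kcal/mol at ωB97M-V/def2-TZVP. Against the level of the geometry itself, going from B3LYP-D3(BJ)/def2-SVP to B3LYP-D3(BJ)/def2-TZVP//B3LYP-D3(BJ)/def2-SVP, in electronic energy in the gas phase, moves the barrier, counted from the reactant at its lowest located minimum, by 0.7 kcal/mol, which counts as about the same. With the other functional, going from B3LYP-D3(BJ)/def2-SVP to ωB97X-D/def2-TZVP//B3LYP-D3(BJ)/def2-SVP, in electronic energy in the gas phase, raises the barrier, counted from the reactant at its lowest located minimum, by 2.0 kcal/mol.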